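The cyclobutyl member is `C/[N:3]=[CH:6]/[C:8](C1CCC1)=[C:7](C)[CH3:5]>>C[NH:3]/[CH:6]=[C:8](/C1CCC1)[C:7](C)=[CH2:5]`, and the phenoxy member is `C/[N:3]=[CH:6]/[C:8](Oc1ccccc1)=[C:7](C)[CH3:5]>>C[NH:3]/[CH:6]=[C:8](/Oc1ccccc1)[C:7](C)=[CH2:5]`. The pair shown is made of two reactions of a single class: each time, from left to right as drawn, a [1,5] sigmatropic shift of hydrogen from a methyl group, cis to the imine carbon and facing the lone pair of nitrogen, to the nitrogen of a 1-azadiene, giving a dienamine.

Both the cyclobutyl member and the phenoxy member are built on one five-atom chain, N3, C6, C8, C7 and C5, with a methyl group on N3. The left-hand side of each is an azadiene: N3 is double-bonded to C6, C6 is singly bonded to C8, and C8 is double-bonded to C7. C7 carries two methyl groups, and one of them, C5, holds H5. The right-hand side of each is a dienamine, with the former H5 on N3 and C5 as a methylene end. The right-hand side has the new H5-N3 bond, and the H5-C5 bond is gone. C5-C7 rises to a double bond, and C8-C6 rises to a double bond. C7-C8 drops to a single bond, and C6-N3 drops to a single bond. One group is changed between the two reactions. The cyclobutyl member carries a four-membered carbon ring, attached through one ring carbon, and the phenoxy member carries a phenyl ring, attached through an oxygen atom. On both sides of each reaction this group stands on C8, itself an atom whose bonds to C6 and C7 change. C8 lies two bonds from N3 and two bonds from C5, the atoms that hold H5 on the two sides.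

Neither the level nor the medium changes: each number is a reaction energy at B3LYP-D3(BJ)/def2-SVP in the gas phase; a difference of 1.0 kcal/mol or less is too close to call; above that, the lower reaction energy is the more negative or less positive one; a reaction energy is, for both members, the difference between the reactant and the product, each at its lowest located minimum, left-hand side subtracted from right-hand side; the same structures, optimised at B3LYP-D3(BJ)/def2-SVP, are used for both kinds of energy, and the harmonic frequencies come from that level; free energy is meant at 298.15 K, with each molecule as an ideal gas at 1 atm. In electronic energy the reaction energy of the cyclobutyl member is 1.5 kcal/mol and that of the phenoxy member 4.7 kcal/mol; the two differ by 3.2 kcal/mol, with the cyclobutyl member the lower. In free energy the cyclobutyl member shows a reaction energy of 3.8 kcal/mol, the phenoxy member one of 6.4 kcal/mol: the cyclobutyl member is lower in reaction energy by 2.6 kcal/mol. The phenoxy member's reaction energy less the cyclobutyl member's equals the energy of an exchange on paper, in which the phenoxy member's reaction runs forwards and the cyclobutyl member's backwards. On going from electronic energy to free energy the reaction energy of the cyclobutyl member shifts by +2.3 kcal/mol, the one of the phenoxy member by +1.7 kcal/mol; the difference reads +3.2 kcal/mol in electronic energy and +2.6 kcal/mol in free energy and so changes by 0.6 kcal/mol. Within the class (146 counted pairs from 120 reactions), signs aside, the median is 1.1 kcal/mol for a reaction energy's shift and 0.5 kcal/mol for a difference's change, and 0.9 kcal/mol bounds the change in eight pairs out of ten; 95 pairs can be ranked in electronic energy, and in free energy the ranking is unchanged in 80, reversed in none and lost, as too close, in 15; this pair was itself counted for the class. If a further pair from the class is to be judged, estimate the difference in free energy by the one in electronic energy; eight times out of ten the two lie within 0.9 kcal/mol; of the 95 ranked pairs the ranking survives in 80; single reaction energies are shifted at least twice as much, 1.1 kcal/mol against 0.5 kcal/mol in the median; the 0.9 kcal/mol reflects how the differences scatter, not how accurate the harmonic treatment is. Held against that rule, this pair's difference changes by 0.6 kcal/mol, within the rule's 0.9 kcal/mol; and the cyclobutyl member keeps the lower reaction energy from electronic energy to free energy.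

How often such an estimate holds was counted on some computed cases of the class; for further cases it may hold less often.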